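Notes to self on the sulfide oxidation `C=C[S:1]C.C[C:8](=[O:5])[O:7][OH:6]>>C=C[S@:1](C)=[O:6].C[C:8]([OH:5])=[O:7]`. Start with what sits where. In `C=C[S:1]C` the sulfur S1 carries a vinyl group on one side and a methyl group on the other. In `C[C:8](=[O:5])[O:7][OH:6]` the carbonyl carbon C8 holds a methyl group, the carbonyl oxygen O5 and the oxygen O7. O7 is linked to the terminal oxygen O6, and O6 bears the hydrogen H6.

Now the bookkeeping from reactants to products. S1-O6 forms, giving the sulfoxide `C=C[S@:1](C)=[O:6]`. O6-O7 breaks, which frees the carboxylate part. O6-H6 breaks and H6-O5 forms, so the hydrogen ends up on the former carbonyl oxygen and the second product is `C[C:8](=[O:7])[OH:5]`. As drawn, O7-C8 rises to a double bond and C8-O5 drops to a single bond: the two oxygens on C8 swap roles. All of this is written as one step.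

The saddle point and the minima on both sides were optimised at B3LYP-D3(BJ)/def2-SVP in the gas phase; the other levels are single points on those geometries. Open questions: how high is the barrier at the geometry's own level? What do the other two levels give for it? And what does each give for the reaction energy?

Convention before any energy: what follows is electronic energy at B3LYP-D3(BJ)/def2-SVP in the gas phase wherever nothing else is named, with each barrier counted from the separated molecules.

For the barriers, the barrier in electronic energy above the separated molecules in the gas phase, always with the saddle point and the minima on both sides as optimised at B3LYP-D3(BJ)/def2-SVP, comes to 9.2 kcal/mol at B3LYP-D3(BJ)/def2-SVP, 12.4 kcal/mol at B3LYP/def2-SVP and 12.8 kcal/mol at PBE0-D3(BJ)/def2-SVP.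

Reaction energies next, same order of levels. The oxygen transfer comes with a reaction energy in electronic energy between the separate, relaxed molecules of the two sides at B3LYP-D3(BJ)/def2-SVP in the gas phase that comes to -26.7 kcal/mol. Without the dispersion term in the name there is a reaction energy in electronic energy between the separate, relaxed molecules of the two sides at B3LYP/def2-SVP//B3LYP-D3(BJ)/def2-SVP in the gas phase that comes to -26.0 kcal/mol. The third level yields a reaction energy in electronic energy between the separate, relaxed molecules of the two sides at PBE0-D3(BJ)/def2-SVP//B3LYP-D3(BJ)/def2-SVP in the gas phase that comes to -27.5 kcal/mol.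

Now the shifts against the geometry's own level. For this saddle point, going from B3LYP-D3(BJ)/def2-SVP to B3LYP/def2-SVP//B3LYP-D3(BJ)/def2-SVP, in electronic energy in the gas phase, raises the barrier, counted from the separated molecules, by 3.2 kcal/mol. For the remaining level, going from B3LYP-D3(BJ)/def2-SVP to PBE0-D3(BJ)/def2-SVP//B3LYP-D3(BJ)/def2-SVP, in electronic energy in the gas phase, raises the barrier, counted from the separated molecules, by 3.6 kcal/mol. Outside that comparison, for steps of this kind the more reliable ωB97M-V/def2-TZVP puts the reaction energy about 12 kcal/mol lower than PBE0-D3(BJ)/def2-SVP does, which would make it about -40 kcal/mol for this step.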